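The bonds to make and break can be read from `COc1cccc([N@@+:6](C)([CH2:2][C:4]#[CH:3])[O-:5])c1>>COc1cccc([N:6](C)[O:5][CH:3]=[C:4]=[CH2:2])c1`: C3-O5 has to form and C2-N6 has to break. As drawn, from left to right, this step is a [2,3] shift of propargylamine N-oxides to O-allenyl hydroxylamines.

On the left stands one overall neutral molecule with two formal charges, plus on N6 and minus on O5. N6 carries four different groups and is drawn with a defined configuration: O5, a methyl group, a phenyl ring with a methoxy group meta to N6, and the propargyl chain, which is attached through its methylene carbon, C2. The far end of that chain is C3, the terminal alkyne carbon with its one hydrogen, and C4 is the inner alkyne carbon. O5 is a terminal oxygen on this side.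

On the right stands one neutral molecule with no formal charges. N6 is now a three-connected amine nitrogen with no configuration drawn, and O5 is a link between N6 and C3. The new C3-O5 bond puts the oxygen on the carbon that was the alkyne terminus, and C3 keeps its hydrogen. C2 is now a terminal methylene group. C4-C2 rises to a double bond, and C3-C4 goes from a triple bond to a double bond as drawn. C4 is the central carbon of the allenyl group.

Both reaction energies are differences between the reactant and the product, each at its lowest located minimum, product side less reactant side; energies, geometries and harmonic frequencies alike come from B3LYP-D3(BJ)/def2-SVP, gas phase; throughout this class one molecule becomes another; 298.15 K, every species an ideal gas at 1 atm; the entropy term means minus the temperature times the entropy of the product side less that of the reactant side, so lost entropy shows as a plus. This step's reaction energy: -26.0 kcal/mol in electronic energy, -27.9 kcal/mol in free energy; the correction is -1.9 kcal/mol. -1.7 kcal/mol is the entropy term by itself: with the count of molecules unchanged, translation carries over and rotation nearly so; the remaining -0.2 kcal/mol of the correction comes from zero-point energy and thermal enthalpy. Across all classes, over 17,607 computed steps in which one molecule becomes another (none larger than 26 non-hydrogen atoms), the median of the corrections is +0.1 kcal/mol and four in five fall between -1.6 kcal/mol and +3.1 kcal/mol; for any such step of a class not counted here the rule by the count of molecules lets the electronic reaction energy stand as the estimate; margin 3.0 kcal/mol. Narrowed to this class (36 counted steps) the median correction is -1.8 kcal/mol and four in five fall between -2.7 kcal/mol and -1.6 kcal/mol; the step told here stands inside that range. The class's own rule puts the reaction energy in free energy of a further step of the class at its electronic reaction energy less 1.8 kcal/mol, margin 0.9 kcal/mol, and at least four in five of the counted corrections lie that near the median; such a margin covers the correction alone and says nothing of how accurate either reaction energy is. Here the rule by the count of molecules leaves -26.0 kcal/mol as it stands, and the calculation gives -27.9 kcal/mol: a gap of 1.9 kcal/mol, inside that rule's margin of 3.0 kcal/mol. With the class known, -26.0 kcal/mol less 1.8 kcal/mol comes to -27.8 kcal/mol, which leaves 0.1 kcal/mol to the computed -27.9 kcal/mol, inside the class's margin of 0.9 kcal/mol; on this step the class's rule is the closer of the two. This step's electronic reaction energy is better taken from ωB97M-V/def2-TZVP, which on the same geometries gives -19.0 kcal/mol.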